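What does this open-chain ketone become when its chain closes on itself, and what barrier belongs to that step?

Look first at what sits on and next to the reacting atoms in the drawing: `C[C:6](C/[N:1]=[C:4](/N)O)=[O:5]>>C[C:6]12C[N:1]1[C:4](N)(O)[O:5]2`.

The steps classed with this one are steps that start from one molecule, taken from two public data sets and computed anew; they share one pattern of bonds with it: a carbon-nitrogen bond forms, a carbon-oxygen bond forms, a carbon-nitrogen double bond becomes a single bond and a carbon-oxygen double bond becomes a single bond.

Of a structure only the changing bonds, and which of them have an atom in common, decide on membership; 8 non-hydrogen atoms is the largest member's size.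

In the reactant, C6 is the ketone carbon: it carries a methyl group and a double bond to O5. Its third neighbour is a methylene carbon, and that methylene carbon links C6 to N1. N1 has a double bond to C4, and C4 bears an amino group and a hydroxyl group.

Now take the changes one pair of atoms at a time. The bond C6-N1 forms between two atoms that the methylene carbon already bridges. The bond C4-O5 forms at the other side of the molecule. C6-O5 drops to a single bond, and C4-N1 drops to a single bond.

The product is bicyclic, and the new bond C6-N1 belongs to both rings. One is a three-membered ring of C6, N1 and the methylene carbon; the other runs through C6, N1, C4 and O5. C6 now bears four single bonds, to the methyl group, the methylene carbon, N1 and O5. C4 bears N1, O5, the amino group and the hydroxyl group. N1 has three single bonds, and O5 bridges C6 and C4.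

Barriers from the minimum at the reactant end of the path, in electronic energy, in the gas phase, on geometries optimised at B3LYP-D3(BJ)/def2-SVP.

At B3LYP/def2-SVP this step's barrier is 60.2 kcal/mol, at B3LYP-D3(BJ)/def2-SVP 59.9 kcal/mol: a move by -0.3 kcal/mol.

Of its class 36 steps are computed alike: for them that move has a median of -0.1 kcal/mol, and eight of ten lie between -0.9 kcal/mol and +0.3 kcal/mol: this step lies inside that span.

A small median move, -0.1 kcal/mol: the allowance is what to mind; take the barrier at B3LYP/def2-SVP of a next step computed alike and add the median of its class; the barrier at B3LYP-D3(BJ)/def2-SVP should lie within 0.8 kcal/mol of that: it held in eight of ten or more of these steps.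

This step's own barriers, 60.2 kcal/mol at B3LYP/def2-SVP and 59.9 kcal/mol at B3LYP-D3(BJ)/def2-SVP, differ by 0.3 kcal/mol; adding the median gives 60.1 kcal/mol and leaves 0.2 kcal/mol: within the allowance.

The 36 steps counted include this step.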